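How high is the barrier of this step, and what margin do I allow on a next step like it?

Let us read the groups at the reacting atoms off the drawing: `c1cncc([C:2]([CH:6]=[CH2:1])=[N+:9]=[N-:8])c1>>c1cncc([C:2]2=[CH:6][CH2:1][N:8]=[N:9]2)c1`. The step drawn here, read from left to right, is a 1,5-electrocyclisation of a vinyldiazo compound to a 3H-pyrazole.

C2 carries three groups: the pyridine ring, the vinyl group through C6, and the diazo group through N9. C6 bears one hydrogen, and C1, the terminal carbon of the vinyl group, is a methylene end with two hydrogens. The diazo group is a chain of two nitrogens, with the positive formal charge on N9 and the negative formal charge on the terminal atom, N8. The new bond joins the two ends of this chain of atoms: C1-N8 forms. C1-C6 and C2-N9 drop to single bonds, and C6-C2 rises to a double bond. What is new in the product, `[CH:6]1=[C:2](c2cccnc2)[N:9]=[N:8][CH2:1]1`, is a five-membered ring of C1, C6, C2, N9 and N8 that carries no formal charges, with N8 now bonded to the methylene carbon C1.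

Geometries from B3LYP-D3(BJ)/def2-SVP; on them electronic energies in the gas phase, barriers from the reactant at its lowest located minimum. -0.3 kcal/mol: by so much this step's barrier moves from B3LYP/def2-SVP, 24.2 kcal/mol, to B3LYP-D3(BJ)/def2-SVP, 23.9 kcal/mol. In its class 99 steps are computed alike, median move -0.3 kcal/mol; eight of ten are found in the span from -0.7 kcal/mol to 0.0 kcal/mol: this step lies inside that span. The class's median move is small, -0.3 kcal/mol, so it is the allowance that counts; the barrier at B3LYP-D3(BJ)/def2-SVP of a next step computed alike is estimated by its barrier at B3LYP/def2-SVP with the class's median added, give or take 0.4 kcal/mol: it held in eight of ten or more of these steps. Left as it stands, this step's 24.2 kcal/mol at B3LYP/def2-SVP lies 0.3 kcal/mol from its barrier at B3LYP-D3(BJ)/def2-SVP; after the median is added the sum, 23.9 kcal/mol, stands 0.0 kcal/mol away, within the allowance. This step is itself among the 99 steps counted.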